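You have one pair of starting structures, `[O-:5][N+:3]#[C:9]c1ccc(F)cc1` and `[CH2:2]=[C:8](Cl)C=O`, and two ways to join them. The one carries a chain of three atoms, C9, N3 and O5, with the fluorinated benzene ring on C9. The other has an alkene with two ends: C8, which bears the chlorine and the aldehyde group, and the methylene end C2. What differs between the paths? Which end meets which.

On the substituted carbon at carbon path, `Fc1ccc([C:9]#[N+:3][O-:5])cc1.O=C[C:8](Cl)=[CH2:2]>>O=C[C@:8]1(Cl)[C:9](c2ccc(F)cc2)=[N:3][O:5][CH2:2]1`, C9-C8 forms and O5-C2 forms. On the substituted carbon at oxygen path, `Fc1ccc([C:9]#[N+:3][O-:5])cc1.O=C[C:8](Cl)=[CH2:2]>>O=C[C@:8]1(Cl)[O:5][N:3]=[C:9](c2ccc(F)cc2)[CH2:2]1`, C9-C2 forms and O5-C8 forms. In both, C8-C2 drops to a single bond and C9-N3 drops from a triple to a double bond. In each product C8 sits in a ring of five atoms, and its new neighbour is C9 in the one and O5 in the other. Each transition state has the reacting atoms in a ring of five atoms and has the aldehyde's carbonyl group s-cis to the reacting C8-C2 double bond.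

That leaves you three open questions. How far has each new bond come at its transition state? How high is each barrier? And where do the two transition states differ?

A word on terms: by bond order is meant the Wiberg bond order in the IAO basis, by charge the IAO charge, at B3LYP-D3(BJ)/def2-SVP.

Take the substituted carbon at carbon path. What has happened to its new bonds at the transition state? C9-C8 has made 26% of its change in bond order at the transition state of the substituted carbon at carbon path, and O5-C2 has made 38% of its change in bond order. Now turn to the substituted carbon at oxygen path and put the question to its pair. C9-C2 has made 34% of its change in bond order at the transition state of the substituted carbon at oxygen path, and O5-C8 has made 15% of its change in bond order.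

How high do these transition states stand? You need the convention for that: the level is ωB97M-V/def2-TZVP//B3LYP-D3(BJ)/def2-SVP in the gas phase and the energies are given in electronic energy, unless something else is named; a barrier is counted from the separated molecules. Each path has its barrier, and here the two stand side by side: the barrier in electronic energy above the separated molecules at ωB97M-V/def2-TZVP//B3LYP-D3(BJ)/def2-SVP in the gas phase on the substituted carbon at oxygen path, 10.5 kcal/mol, and that on the substituted carbon at carbon path, 10.7 kcal/mol, are about the same. Put as a gap, the barrier in electronic energy above the separated molecules at ωB97M-V/def2-TZVP//B3LYP-D3(BJ)/def2-SVP in the gas phase of the substituted carbon at carbon path and that of the substituted carbon at oxygen path lie 0.2 kcal/mol apart, which counts as about the same. What is the verdict, then? The substituted carbon at oxygen path and the substituted carbon at carbon path lie too close to name a winner.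

Where on the way do the transition states stand? The transition state is early in both paths. And within the substituted carbon at oxygen path, which new bond has come further? At the transition state of the substituted carbon at oxygen path, O5-C8 is less advanced than C9-C2.

What about the charges? Start at the chain. At C9, the charge on C9 at the transition state of the substituted carbon at oxygen path, 0.04 e, is more negative than that at the transition state of the substituted carbon at carbon path, 0.07 e. At O5, the charge on O5 at the transition state of the substituted carbon at oxygen path, -0.29 e, and that at the transition state of the substituted carbon at carbon path, -0.29 e, are about the same. Next, look at the two alkene ends. The optimised structure has -0.11 e on C8 at the transition state of the substituted carbon at carbon path and -0.19 e on C2. Its counterpart has -0.04 e on C8 at the transition state of the substituted carbon at oxygen path and -0.28 e on C2.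

What of the two products? The reaction energy in electronic energy between the separate, relaxed molecules of the two sides at ωB97M-V/def2-TZVP//B3LYP-D3(BJ)/def2-SVP in the gas phase on the substituted carbon at carbon path, -44.7 kcal/mol, is higher than that on the substituted carbon at oxygen path, -51.2 kcal/mol. And the barriers at the level of the geometry? The barrier in electronic energy above the separated molecules at B3LYP-D3(BJ)/def2-SVP in the gas phase on the substituted carbon at oxygen path, 4.9 kcal/mol, is lower than that on the substituted carbon at carbon path, 7.2 kcal/mol.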